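In `C=C(CC(C)O)C(=O)O`, labelled `C=C(C[CH:3]([OH:5])[CH3:1])[C:7](=O)[OH:8]`, the carbinol carbon C3 carries three things that matter here: the methyl carbon C1, the hydroxyl oxygen O5 with its hydrogen H5, and a methylene group that leads on to the alkene carbon. That same alkene carbon bears the carboxyl carbon C7, which holds a carbonyl oxygen and the hydroxyl oxygen O8. The carbinol end and the acid end therefore hang on one short chain.

Which bonds must change to reach `C=C(C[CH:3]=[O:5])[C:7]([CH3:1])=O` and `[OH2:8]`? C1-C7 forms and O8-H5 forms. C3-C1 breaks, O5-H5 breaks and C7-O8 breaks. C3-O5 rises to a double bond. The methyl group passes from the carbinol carbon to the carboxyl carbon, the hydrogen passes from one oxygen to the other, and the acid's hydroxyl group leaves as water. The reacting atoms form a ring of six atoms at the transition state.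

What would one expect from the structures alone? The forecaster reasoned that a saturated methyl carbon has no lone pair and no pi system to support it while it bridges two carbons. It expected both partial bonds to the methyl carbon to be weak at that moment, so the barrier should be very large. The forecaster thought that the hydrogen would shift from O5 toward O8 ahead of everything else, and that this shift would weaken the bond to the methyl group and make C7 more receptive. The forecaster argued that C7-O8 should break at the end, because the ketone could not form until carbon was in place. It expected a late transition state. A path with the hydrogen at the front and the carbon-oxygen cleavage at the back should, the forecaster concluded, run in two stages through its one transition state.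

Two conventions are needed for what comes next. For the energies, the level is B3LYP-D3(BJ)/def2-SVP in the gas phase and the energies are given in electronic energy, unless something else is named; a barrier is counted from the minimum at the reactant end of the path. For the bonds, by bond order is meant the Wiberg bond order in the IAO basis, by charge the IAO charge.

Where do the methyl carbon and the hydrogen stand on the way up? In the computed path, 24% into the stretch of the path in which the bonds change, the electronic energy at B3LYP-D3(BJ)/def2-SVP in the gas phase stands at 67.2 kcal/mol above the minimum at the reactant end of the path; C1-C7 is 2.27 Å long (bond order 0.13), O8-H5 is 1.57 Å long (0.14), C3-C1 is 2.19 Å long (0.69), O5-H5 is 0.99 Å long (0.72), C7-O8 is 1.43 Å long (0.93). The forecast that the hydrogen would shift ahead of everything else does not hold: here C3-C1 is already well stretched while H5 still sits on O5.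

How high is the top? The path crests at a barrier in electronic energy above the minimum at the reactant end of the path at B3LYP-D3(BJ)/def2-SVP in the gas phase that comes to 87.8 kcal/mol. A single-point energy on the same geometries yields a barrier in electronic energy above the minimum at the reactant end of the path at ωB97M-V/def2-TZVP//B3LYP-D3(BJ)/def2-SVP in the gas phase that comes to 93.0 kcal/mol. Regarding the height, the blind forecast of 78.0 kcal/mol for the barrier in electronic energy above the minimum at the reactant end of the path at B3LYP-D3(BJ)/def2-SVP in the gas phase was 9.8 kcal/mol too low.

Where on the path does that top lie? The transition state lies at 48% of the stretch of the path in which the bonds change. The blind forecast that the transition state would be late does not hold: judged by how far the bond changes have come, the transition state is central.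

How do the two bonds to H5 behave relative to one another? The calculation finds that along the path O5-H5 and O8-H5 change together. Turning to the hydrogen's old bond and the leaving oxygen's bond to carbon: the blind forecast that O5-H5 would change before C7-O8 along the path stays open: the calculation does not settle it.

And the number of stages? On the course of the path as a whole, the forecast that the path would run in two stages does not hold: the path has a single stage.

What remains is to look at the far end, at the new ketone carbon, the water molecule and the distance between them. There, 99% into the stretch of the path in which the bonds change, the electronic energy at B3LYP-D3(BJ)/def2-SVP in the gas phase stands at 41.7 kcal/mol above the minimum at the reactant end of the path; C1-C7 is 1.54 Å long (bond order 0.96), O8-H5 is 0.97 Å long (0.78), C3-C1 is 2.71 Å long (0.02), O5-H5 is 1.70 Å long (0.10), C7-O8 is 2.14 Å long (0.13).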